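`COc1ccc([Se@:8](=[O:9])[C@H:3](C)[CH3:5])cc1`

H5-O9 has to form, and H5-C5 and C3-Se8 have to break, in `COc1ccc([Se@:8](=[O:9])[C@H:3](C)[CH3:5])cc1>>COc1ccc([Se:8][OH:9])cc1.C[CH:3]=[CH2:5]`. The step drawn here, read from left to right, is a selenoxide syn elimination.

What is the reactant? It is one molecule, a selenoxide in which Se8 is drawn as a stereocentre. Se8 carries three groups: O9 through a double bond, a benzene ring with a methoxy group para to the selenium, and an isopropyl group through C3.

What sits at the reacting atoms? C3 bears one hydrogen, a methyl group and C5 besides Se8. C5 is the other methyl carbon and bears three hydrogens, H5 among them. O9 is bonded to Se8 alone, and the former H5 and O9 are the two atoms that the new bond joins.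

What do the products carry? The selenium product is `COc1ccc([Se:8][OH:9])cc1`: Se8 now bears the ring and O9, held by a single bond, and O9 now bears the former H5. The three carbons make up propene, `[CH2:5]=[CH:3]C`, where C5-C3 rises to a double bond; C3 now bears one hydrogen and the methyl group, and C5 two hydrogens.

Both barriers count from the reactant at its lowest located minimum, at B3LYP-D3(BJ)/def2-SVP, with geometries and harmonic frequencies of that level, as an ideal gas at 298.15 K and 1 atm; in this class one molecule passes through the saddle point. A Gibbs free energy of activation adds to the electronic barrier the changes in zero-point energy, thermal enthalpy and, times minus the temperature, entropy. For this step the calculation gives 18.1 kcal/mol in electronic energy and 14.7 kcal/mol in free energy: its correction is -3.4 kcal/mol. 74 steps of the class are counted: their median correction is -3.5 kcal/mol, and four of five run from -4.2 kcal/mol to -3.1 kcal/mol; this step's correction lies inside that range. To estimate a further step of this class, take 3.5 kcal/mol off its electronic barrier and expect to be within 0.7 kcal/mol, as for at least four in five counted steps. Checked on this step itself: 14.6 kcal/mol from the rule, 14.7 kcal/mol from the calculation, a distance of 0.1 kcal/mol, inside the margin. B3LYP-D3(BJ)/def2-SVP puts this step's electronic barrier too low: on the same geometries ωB97M-V/def2-TZVP gives 26.4 kcal/mol.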